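`O=[CH:4][C@@]1(CO)N[CH2:6]1`

Three bonds are at stake, and each has to be accounted for. C4-H4 breaks, C6-H6 breaks, and H6-H4 forms. The starting molecule is `O=[CH:4][C@@]1(CO)N[CH2:6]1`. It holds a three-membered ring made of one nitrogen and two carbons. One ring carbon is quaternary and bears both a hydroxymethyl group and the aldehyde group. The other ring carbon is C6, and H6 is one of its hydrogens. C4 is the aldehyde carbon and H4 is the aldehyde hydrogen. The products as drawn are `[H][H]` and `[O+]#[C:4][C@@]1(CO)N[CH-:6]1`. The second of these is drawn with a positive formal charge on the oxygen, which is triply bonded to C4, and a negative formal charge on C6.

What does the drawing settle, and what does it leave open? It settles the connectivity. C4 and C6 are both joined to the quaternary carbon, so H4, C4, that carbon, C6 and H6 close a ring of five atoms once the two hydrogens meet. It leaves open everything that has a size. How high does the energy go? Where on the path does the top lie? How far has each of the three bonds come at that place? Does the path have one stage or several?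

Two conventions have to be fixed so that the answers mean something. For the energies, the level is B3LYP-D3(BJ)/def2-SVP in the gas phase and the energies are given in electronic energy, unless something else is named; a barrier is counted from the minimum at the reactant end of the path. For the bonds, bond orders are Wiberg bond orders in the IAO basis.

A sceptic wants a look at the molecule on the way up, with the two hydrogens, the aldehyde carbon and the ring carbon all in view. The calculation gives such a view: at 25% of the stretch of the path in which the bonds change the electronic energy at B3LYP-D3(BJ)/def2-SVP in the gas phase is 117.7 kcal/mol above the minimum at the reactant end of the path, with H6-H4 at 1.27 Å (bond order 0.20), C6-H6 at 1.34 Å (0.72), C4-H4 at 1.57 Å (0.56).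

The next thing to know is the place of the top. According to the calculation, the transition state lies at 39% of the stretch of the path in which the bonds change. What stands there in the molecule? The calculation finds that at 39% of the stretch of the path in which the bonds change the electronic energy at B3LYP-D3(BJ)/def2-SVP in the gas phase is 127.1 kcal/mol above the minimum at the reactant end of the path, with H6-H4 at 1.01 Å (bond order 0.49), C6-H6 at 1.52 Å (0.44), C4-H4 at 1.72 Å (0.32). How is that position to be judged? By the calculation, judged by how far the bond changes have come, the transition state is central. The two bonds that share H6 can be set side by side at this place, and the calculation finds that at the transition state, C6-H6 and H6-H4 are about equally far along. On the number of stages, the path has a single stage.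

Now the height itself can be asked for. For the path as followed, the calculation gives a barrier of 127.1 kcal/mol in electronic energy above the minimum at the reactant end of the path at B3LYP-D3(BJ)/def2-SVP in the gas phase. One model alone is thin ground for a number like this. A second treatment of the energy on the same geometries gives a barrier of 133.6 kcal/mol in electronic energy above the minimum at the reactant end of the path at ωB97M-V/def2-TZVP//B3LYP-D3(BJ)/def2-SVP in the gas phase.

One question is left. What does the far end look like, where the hydrogen molecule stands beside the charged fragment? The things to watch there are the distance between H4 and H6, the distances of each from its former carbon, and the energy. Near the product end the calculation finds that at 96% of the stretch of the path in which the bonds change the electronic energy at B3LYP-D3(BJ)/def2-SVP in the gas phase is 109.7 kcal/mol above the minimum at the reactant end of the path, with H6-H4 at 0.80 Å (bond order 0.92), C6-H6 at 2.02 Å (0.07), C4-H4 at 2.38 Å (0.02).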